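`N#C/[CH:2]=[CH:8]/[CH:5]=[CH2:1].C1CC1[CH:9]=[O:4]>>N#C[C@@H:2]1[CH:8]=[CH:5][CH2:1][C@H:9](C2CC2)[O:4]1`

`N#C/[CH:2]=[CH:8]/[CH:5]=[CH2:1].CC(C)[CH:9]=[O:4]>>CC(C)[C@H:9]1[CH2:1][CH:5]=[CH:8][C@@H:2](C#N)[O:4]1`

The two reactions drawn here belong to one class: read from left to right, each is a hetero-Diels-Alder reaction of a diene with a heterodienophile.

The cyclopropyl member and the isopropyl member differ at one place, the group on C9: a cyclopropyl ring in the one, an isopropyl group in the other. Both start from the same open-chain nitrile, whose four diene carbons run C1, C5, C8, C2, with a methylene end at C1 and a cyano group on C2. The heterodienophile is an aldehyde with C9 as its carbonyl carbon and O4 as its oxygen: cyclopropanecarbaldehyde in the cyclopropyl member, isobutyraldehyde in the isopropyl member. In both reactions two bonds form, C1-C9 and C2-O4, and no bond is drawn as breaking. C1-C5, C8-C2 and C9-O4 each drops to a single bond, and C5-C8 rises to a double bond. The changed group thus stands directly on an atom that gains a bond. Each product is a six-membered ring of five carbons and one oxygen, closed through C2, C8, C5, C1, C9 and O4, with the cyano group still on C2. C2 and C9 are both drawn as stereocentres.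

Which barrier is the lower is said only for gaps over 1.0 kcal/mol; electronic energy and the gas phase apply to every barrier here; either member's barrier starts from the separated molecules; the geometries come from B3LYP-D3(BJ)/def2-SVP for both levels.

The cyclopropyl member's barrier stands at 34.6 kcal/mol and the isopropyl member's at 32.6 kcal/mol at B3LYP/def2-SVP: the isopropyl member has the lower barrier, by 2.0 kcal/mol.

At B3LYP-D3(BJ)/def2-SVP the calculation gives 27.0 kcal/mol for the cyclopropyl member and 24.2 kcal/mol for the isopropyl member: the isopropyl member has the lower barrier, by 2.8 kcal/mol.

Between B3LYP/def2-SVP and B3LYP-D3(BJ)/def2-SVP the two barriers move by -7.6 kcal/mol (the cyclopropyl member) and -8.4 kcal/mol (the isopropyl member); the gap, the isopropyl member's barrier less the cyclopropyl member's, goes from -2.0 kcal/mol to -2.8 kcal/mol: a move of 0.8 kcal/mol.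

Taking the counted pairs of the class together, 509 pairs of 516 reactions, the same change of level moves a barrier by 7.2 kcal/mol in the median and a pair's gap by 0.3 kcal/mol, sizes without sign; eight of ten gaps move by 0.8 kcal/mol or less; of the 349 pairs whose gap is called at B3LYP/def2-SVP, the order at B3LYP-D3(BJ)/def2-SVP is the same in 322, the reverse in 2 and too close to call in 25; the count takes in this pair too.

If a further pair of this class is in question, carry the gap over from B3LYP/def2-SVP to B3LYP-D3(BJ)/def2-SVP unchanged and allow 0.8 kcal/mol, which covers eight cases of ten; a single barrier is another matter: its median move, 7.2 kcal/mol, is at least twice the gap's, 0.3 kcal/mol; none of these numbers says how accurate either level is.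

Worked on this pair: a move of 0.8 kcal/mol, within the allowance of 0.8 kcal/mol; the isopropyl member has the lower barrier at B3LYP/def2-SVP and at B3LYP-D3(BJ)/def2-SVP alike: the order holds.

How often such an estimate holds was counted on some computed cases of the class; for further cases it may hold less often.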